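Question: which bonds change in the step below, and where does its barrier stand among the steps of its class? In `C=C[N:4]=[N+:7]=[N-:8].COB(OC)[C:9]#[CH:6]>>C=C[n:4]1[n:7][n:8][cH:6][c:9]1B(OC)OC`, an ethenyl group sits on N4, at one end of the azide's chain of three nitrogens, with formal positive charge on the central N7 and formal negative charge on N8 at the other end. On the alkyne, a dimethoxyboryl group sits on C9 and a lone hydrogen on C6. The step drawn here, read from left to right, is a 1,3-dipolar cycloaddition of an azide to an alkyne. Each end of the azide chain is paired with one alkyne carbon, N4 with C9 and N8 with C6. N4-C9 forms, joining the ethenyl-bearing nitrogen to the boron-bearing carbon. N8-C6 forms as the second new bond, and it closes the ring. The product has a five-membered triazole ring of three nitrogens and two carbons, in which N4 now bears three ring or substituent bonds, to N7, C9 and the ethenyl group, and C9 bears N4, C6 and boron. On geometries from B3LYP-D3(BJ)/def2-SVP throughout: electronic energies in the gas phase, with barriers from the complex of the two partners. This step's barrier is 18.4 kcal/mol at B3LYP-D3(BJ)/def2-SVP and 23.6 kcal/mol at ωB97M-V/def2-TZVP: it moves by +5.2 kcal/mol. The 34 steps of its class computed alike show +3.9 kcal/mol in the median for that change, eight of ten between +3.1 kcal/mol and +5.0 kcal/mol: this step lies over the upper end of that span. What carries over to a next step computed alike is the barrier at B3LYP-D3(BJ)/def2-SVP plus the class's median, with an allowance of 1.1 kcal/mol, as an estimate of the barrier at ωB97M-V/def2-TZVP: of the steps counted, eight of ten or more bear that out. Taken as it is, this step's barrier at B3LYP-D3(BJ)/def2-SVP misses the one at ωB97M-V/def2-TZVP by 5.2 kcal/mol; adding the median gives 22.3 kcal/mol and leaves 1.3 kcal/mol: outside the allowance. The 34 steps counted include this step.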